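Let us begin at the reactant end of the path, before any bond has started to change. In front of you is this reaction: `O=[C:2]1[CH2:5][C@@H:4](c2ccccn2)[O:9]1>>O=[C:2]=[O:9].c1ccc([CH:4]=[CH2:5])nc1`. The step drawn here, read from left to right, is a loss of carbon dioxide from a beta-lactone ([2+2] cycloreversion to an alkene).

So what is the molecule on the left? It is a lactone, a cyclic ester, and its ring has four members: three carbons and one oxygen. Walk round it atom by atom: C2, then C5, then C4, then O9, and from O9 back to C2. C2 is the carbonyl carbon; it carries a doubly bonded oxygen outside the ring and no hydrogen. O9 is the ring oxygen, singly bonded to C2 and to C4, and it carries nothing else. C5 is a methylene carbon with two hydrogens and no other group. C4 is the carbon with the substituent: it bears one hydrogen and a pyridine ring, attached through the ring carbon next to the pyridine nitrogen. With four different neighbours, C4 is a stereocentre, and it is drawn with one definite configuration.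

What do you find on the right? Two molecules. One is carbon dioxide, in which C2 stands between O9 and the oxygen that was the carbonyl oxygen. The other is a vinylpyridine: C4 and C5 make up the vinyl group, C4 still bears the pyridine ring at the same position, and C5 is now a methylene end. C4 is a stereocentre no longer.

Which bonds must change to get from one side to the other? C5-C2 breaks, and C4-O9 breaks. These two stand opposite each other in the ring. The remaining two ring bonds stay in place: C5-C4 rises to a double bond, and O9-C2 rises to a double bond. The four ring atoms thus leave as two pairs, C4 with C5 and C2 with O9. The pyridine ring stands on C4, right at one of the breaking bonds, and it keeps all its own bonds as drawn.

How far have the two breaking bonds come when the path reaches its saddle point?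

Energies are electronic, at B3LYP-D3(BJ)/def2-SVP in the gas phase, counted from the minimum at the reactant end of the path; how far a bond has come means the share made of its change in Wiberg bond order between the path's two ends. The barrier comes to 33.6 kcal/mol, the reaction energy to -17.3 kcal/mol. The saddle point has C5-C2 at 1.74 Å (bond order 0.60) and C4-O9 at 2.20 Å (bond order 0.18). The 142 steps of its class, computed alike, have a median of 59% for how far the two breaking bonds have come at the saddle point, and eight of ten lie between 57% and 60%; here it is 58% on the mean: this step lies at the lower edge of that span, within a point of its end. Up to a reaction energy of -14.7 kcal/mol, their median, these steps make up the more downhill half, with saddle points at a median of 59%; the other half at 59%: within a point of each other: in this class the two halves do not part; this step is of the more downhill half. The 87 classes computed alike, cut in three by their median reaction energies: in the most downhill third (-107.9 kcal/mol to -31.5 kcal/mol) the classes' saddle points lie at a median of 27%, in the middle third at 39%, in the third at the uphill end (-9.5 kcal/mol to +39.7 kcal/mol) at 51%; this step's class, at -14.7 kcal/mol, is of the middle third; for related steps textbooks know this direction, the more downhill the earlier the saddle point, as the Hammond postulate. In 0 of every 100 steps of this step's class the bond that stands in C5-C2's place is further along at the saddle point than the one in C4-O9's, in 98 the other way round; in 2 the two are level or no call can be made; in this step C4-O9 is the further along. A next step of this step's class has 2 points to allow for around the class's median: eight of ten or more of its steps keep within that. B3LYP-D3(BJ)/def2-SVP puts this step's barrier too low: on the same geometries ωB97M-V/def2-TZVP gives 40.7 kcal/mol.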